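Notes for later, this one step only. The reactant is `C=CC[C@@H]1C[C@@H:8]2[CH:9]=[N:5][C@@:2]1(C)[N:7]=[N:4]2`. C2 carries a methyl group and is bonded to the ring carbon with the allyl group. C8 carries a hydrogen and is bonded to the ring methylene, and C9 carries a hydrogen as well. C2 and C8 are the bridgeheads, joined by three two-atom bridges: N7-N4, drawn double; C9-N5, drawn double; and the ring methylene with its allyl-bearing neighbour.

The products as drawn are `C=CC[C@@H]1C[CH:8]=[CH:9][N:5]=[C:2]1C` and `[N:4]#[N:7]`. Two bonds break, C2-N7 and N4-C8. N7-N4 ends as the triple bond of the nitrogen molecule. C2-N5 rises to a double bond, C8-C9 rises to a double bond, and C9-N5 drops to a single bond. What remains is a six-membered ring holding one nitrogen, and the allyl group stays as drawn on both sides.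

The saddle point and the minima on both sides were optimised at B3LYP-D3(BJ)/def2-SVP in the gas phase, and every other level here is a single point on those geometries. How high is the barrier for this step, and how far does the number differ from level to level? What does the dispersion term do to it?

For the energies: what follows is electronic energy at B3LYP-D3(BJ)/def2-SVP in the gas phase wherever nothing else is named, with each barrier counted from the reactant at its lowest located minimum. Begin with the dispersion term: at B3LYP-D3(BJ)/def2-SVP, in electronic energy, the D3(BJ) dispersion term raises the barrier, counted from the reactant at its lowest located minimum, by 1.3 kcal/mol. Now another basis set: set against B3LYP-D3(BJ)/def2-SVP, B3LYP-D3(BJ)/6-31G(d)//B3LYP-D3(BJ)/def2-SVP moves the barrier, counted from the reactant at its lowest located minimum, by 0.3 kcal/mol, which counts as about the same, both in electronic energy in the gas phase. Another basis set comes next: set against B3LYP-D3(BJ)/def2-SVP, B3LYP-D3(BJ)/def2-TZVP//B3LYP-D3(BJ)/def2-SVP lowers the barrier, counted from the reactant at its lowest located minimum, by 1.9 kcal/mol, both in electronic energy in the gas phase. Then another functional on that same basis set: set against B3LYP-D3(BJ)/def2-SVP, M06-2X/def2-TZVP//B3LYP-D3(BJ)/def2-SVP raises the barrier, counted from the reactant at its lowest located minimum, by 1.6 kcal/mol, both in electronic energy in the gas phase. Last, another functional on the basis set of the geometry's own level: set against B3LYP-D3(BJ)/def2-SVP, PBE0-D3(BJ)/def2-SVP//B3LYP-D3(BJ)/def2-SVP raises the barrier, counted from the reactant at its lowest located minimum, by 3.4 kcal/mol, both in electronic energy in the gas phase.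

Now the barriers themselves, in the same order of levels. With the saddle point and the minima on both sides kept as optimised at B3LYP-D3(BJ)/def2-SVP, the barrier in electronic energy above the reactant at its lowest located minimum in the gas phase comes to 7.2 kcal/mol at B3LYP-D3(BJ)/def2-SVP, 5.9 kcal/mol at B3LYP/def2-SVP, 6.9 kcal/mol at B3LYP-D3(BJ)/6-31G(d), 5.3 kcal/mol at B3LYP-D3(BJ)/def2-TZVP, 8.8 kcal/mol at M06-2X/def2-TZVP and 10.5 kcal/mol at PBE0-D3(BJ)/def2-SVP.

Now the reaction energies, from the reactant to the ring product and the nitrogen molecule, starting again at the geometry's own level. The step comes out with a reaction energy of -31.8 kcal/mol in electronic energy between the separate, relaxed molecules of the two sides at B3LYP-D3(BJ)/def2-SVP in the gas phase. Next comes a reaction energy of -38.0 kcal/mol in electronic energy between the separate, relaxed molecules of the two sides at B3LYP/def2-SVP//B3LYP-D3(BJ)/def2-SVP in the gas phase. Then there is a reaction energy of -30.2 kcal/mol in electronic energy between the separate, relaxed molecules of the two sides at B3LYP-D3(BJ)/6-31G(d)//B3LYP-D3(BJ)/def2-SVP in the gas phase. The series goes on with a reaction energy of -38.2 kcal/mol in electronic energy between the separate, relaxed molecules of the two sides at B3LYP-D3(BJ)/def2-TZVP//B3LYP-D3(BJ)/def2-SVP in the gas phase. After that stands a reaction energy of -37.2 kcal/mol in electronic energy between the separate, relaxed molecules of the two sides at M06-2X/def2-TZVP//B3LYP-D3(BJ)/def2-SVP in the gas phase. Closing the series is a reaction energy of -24.1 kcal/mol in electronic energy between the separate, relaxed molecules of the two sides at PBE0-D3(BJ)/def2-SVP//B3LYP-D3(BJ)/def2-SVP in the gas phase.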